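At the transition state of this step six atoms stand in a ring, and that ring carries every bond change: `CO[B:2](OC)[CH2:4][CH:5]=[CH2:9].FC(F)[CH:8]=[O:7]>>CO[B:2](OC)[O:7][C@@H:8](C(F)F)[CH2:9][CH:5]=[CH2:4]`. Walk round it from the boron. B2 bears two methoxy groups and an allyl chain attached through C4. C4 is joined to C5, and C5 is double-bonded to the end carbon C9. That is the boron reagent, `[CH2:9]=[CH:5][CH2:4][B:2](OC)OC`. Its partner, `[O:7]=[CH:8]C(F)F`, is a small aldehyde: C8 carries a hydrogen and a difluoromethyl group and is double-bonded to O7. Let C9 reach C8 and let O7 reach B2, and the circle runs B2, C4, C5, C9, C8, O7 and back to B2. In the calculation these six atoms form a chair at the saddle point.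

Now push the bonds round the circle. C9-C8 forms, and this is the new carbon-carbon bond of the product. B2-O7 forms as well. C4-B2 breaks, and boron lets go of the carbon it started on. C9-C5 drops to a single bond, O7-C8 drops to a single bond, and C5-C4 rises to a double bond. Two double bonds go in and one comes out.

Read the result off the product, `[CH2:4]=[CH:5][CH2:9][C@@H:8]([O:7][B:2](OC)OC)C(F)F`. The allyl chain came in bound through C4 and now hangs on C8 through C9, with C4 as the end carbon of the double bond. C8 has become a stereocentre, bearing a hydrogen, the difluoromethyl group, O7 and C9. Boron still has three bonds, but all three now go to oxygen: two methoxy oxygens and O7. The methoxy groups and the difluoromethyl group stay as drawn. What the chemist gets is the boron ester of a homoallylic alcohol, made in one step.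

How high is the pass through that chair? No structure was relaxed in a solvent: each number there rests on single points at the gas-phase geometries and is set against the gas phase; energies are electronic, at B3LYP-D3(BJ)/def2-SVP, the barrier counted from the complex of the two partners; 0.5 kcal/mol or less counts as about the same. The calculation gives the chair transition state a barrier of 7.6 kcal/mol in the gas phase. Acetonitrile lowers the barrier by 0.7 kcal/mol in the conductor-like model and lowers it by 0.6 kcal/mol in SMD. Toluene lowers the barrier by 0.4 kcal/mol in the conductor-like model and lowers it by 0.1 kcal/mol in SMD: both count as about the same as in the gas phase. In the conductor-like model the barrier comes out about the same in acetonitrile and in toluene: 0.3 kcal/mol apart. Charges are IAO charges. The labelled atoms are the six reacting atoms B2, C4, C5, C9, C8 and O7, and at them C9-C8 and B2-O7 form, C4-B2 breaks, C5-C4 rises to a double bond, and C9-C5 and O7-C8 drop to single bonds. The labelled atoms bear 0.17 e less charge, whatever its sign, at the transition state than at the reactant end of the path. In every 100 steps computed alike whose labelled atoms bear over 0.10 e less charge, signs aside, at the transition state, acetonitrile in the conductor-like model lowers the barrier in 31, raises it in 33 and leaves it about the same in 36: this step belongs to the 31 with the lower barrier; in SMD acetonitrile lowers this step's barrier.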